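What the forecaster could see was a pair of drawn structures, the list of bonds that change, and the level and medium for which a barrier was asked. What it could not see was any length, energy or bond order from the calculation itself. The reaction is `Br[C:2]([CH:7]=[CH2:9])=[CH2:8].C=CC(=O)[CH:3]=[CH2:1]>>C=CC(=O)[C@@H:3]1[CH2:9][CH:7]=[C:2](Br)[CH2:8][CH2:1]1`, and partner A is `[CH2:9]=[CH:7][C:2](=[CH2:8])Br`, which bears C2, C7, C8 and C9, and partner B is `C=CC(=O)[CH:3]=[CH2:1]`, which bears C1 and C3. Read off the drawing, C9-C3 forms and C8-C1 forms, so a six-membered carbocycle closes. Within it C9-C7 drops to a single bond, C2-C8 drops to a single bond, C3-C1 drops to a single bond, and C7-C2 rises to a double bond. The bromine stays on C2, and the acyl group with its remaining vinyl end stays on C3. The path under discussion is the exo one, with the enone s-cis.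

From these structures the forecaster reasoned that the carbonyl group would draw electron density out of the reacting vinyl group. It thought that the terminal carbon C1 would be the poorer end and that C3 would be affected to a smaller degree. The bromine was thought to be only a weak electronic perturbation of the four-carbon unit. For the barrier the forecaster assumed an activated alkene meeting a nearly unactivated four-carbon partner, and it expected a height typical of that pairing. The exo arrangement should, in the forecaster's view, place the barrier somewhat above that of the best arrangement. For the geometry the forecaster argued that the polarised alkene should make the two new bonds unequal. The contact at C1 was expected to be the shorter one, while the contact at C3 was expected to remain long. The forecaster judged that both contacts would still lie beyond covalent length and that the bromine-bearing partner would be only slightly distorted. It concluded that the saddle point should come early on a ring-forming path that releases energy.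

The optimised saddle point has the reacting atoms in a ring of six, and its character as a saddle point rests on a single imaginary frequency of 452i cm-1. The contact next to the carbonyl group is taken up at the outset: the structure places C9-C3 at 2.60 Å at the transition state. On this distance, the forecast of 2.46 Å for C9-C3 is 0.14 Å shorter than the calculated value and counts as a hit. At the terminal carbon the same structure has C8-C1 at 2.05 Å. The forecast of 2.16 Å for C8-C1 is 0.11 Å longer than the calculated value and counts as a hit. For scale, the ring bonds of the product end are C9-C3 at 1.56 Å at the product end of the path and C8-C1 at 1.54 Å.

Distances alone do not say how much bonding has developed, and for that a convention is needed: bond orders are Wiberg bond orders in the IAO basis and charges are IAO charges, at B3LYP-D3(BJ)/def2-SVP. By this measure C9-C3 has covered 22% of the way to its product bond order at the transition state, and C8-C1 has covered 46% of the way to its product bond order. Averaged over the pair, the two forming bonds have made 34% of their change in bond order on average. Regarding the position of the saddle point along the path, the blind forecast that the transition state would be early holds: this is an early transition state.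

The energies remain, and their convention is stated once: the level is ωB97M-V/def2-TZVP//B3LYP-D3(BJ)/def2-SVP in the gas phase and the energies are given in electronic energy, unless something else is named; a barrier is counted from the separated molecules. The overall change from the two partners to the cyclohexene amounts to a -48.6 kcal/mol reaction energy in electronic energy between the separate, relaxed molecules of the two sides at ωB97M-V/def2-TZVP//B3LYP-D3(BJ)/def2-SVP in the gas phase. How the height of the saddle point depends on the functional and the basis set is visible on one fixed geometry: the barrier in electronic energy above the separated molecules in the gas phase, always with the saddle point and the minima on both sides as optimised at B3LYP-D3(BJ)/def2-SVP, comes to 7.6 kcal/mol at B3LYP-D3(BJ)/def2-SVP, 6.8 kcal/mol at B3LYP-D3(BJ)/6-31G(d), 10.6 kcal/mol at B3LYP-D3(BJ)/def2-TZVP, 10.3 kcal/mol at M06-2X/6-31G(d) and 14.6 kcal/mol at ωB97M-V/def2-TZVP. As to the height that was asked for, the blind forecast of 18.5 kcal/mol for the barrier in electronic energy above the separated molecules at ωB97M-V/def2-TZVP//B3LYP-D3(BJ)/def2-SVP in the gas phase lies 3.9 kcal/mol over the calculated value.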